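The forecaster's first thought, on seeing the two molecules side by side, was that a four-centre thermal closure should be disfavoured. It reasoned that the closure would therefore be paid for at the saddle point. Let us draw what it was looking at. The reaction is `C[C:5](O)=[O:4].C[C:6]#[C:2]N>>C[C:6]1=[C:2](N)[C:5](C)(O)[O:4]1`, and partner A is `C[C:5](=[O:4])O`, which bears O4 and C5, and partner B is `C[C:6]#[C:2]N`, which bears C2 and C6. As drawn, the carbonyl group lies across the triple bond: C5-C2 forms, O4-C6 forms, and a four-membered ring with one oxygen results. C2 carries the amino group, C6 a methyl group, and C5 keeps its methyl and hydroxyl groups.

The forecaster reasoned that the amino group on C2 would push electron density onto C6. To the forecaster, C6 was the nucleophilic end of the alkyne, and it thought C5 the electrophilic end of the carbonyl group. It argued that the pairing asked for here would be mismatched, so that the charge transfer which could ease the closure should be lacking. It thought the hydroxyl group on C5 would blunt the carbonyl carbon further by donation. From this the forecaster concluded that the barrier should be high. On geometry, the forecaster expected both new bonds to be of like length at the saddle point. It judged that the triple bond and the carbonyl double bond would be midway through their change, so that the transition state should be central.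

Now we turn to the optimised saddle point, where the reacting atoms form a ring of four atoms, and we take the geometry bond by bond. The carbon-carbon contact comes out as C5-C2 at 1.85 Å at the transition state; the forecast of 2.05 Å for C5-C2 came out 0.20 Å too long. For scale, the same bond ends as C5-C2 at 1.53 Å at the product end of the path. The carbon-oxygen contact is found as O4-C6 at 2.07 Å at the transition state, and here the forecast of 1.95 Å for O4-C6 came out 0.12 Å too short, which counts as a hit. Its end point is O4-C6 at 1.41 Å at the product end of the path. The mode that carries the system over the top has a single imaginary frequency of 938i cm-1, and within it C5-C2 makes up 64% of the stretching of the two forming bonds in the imaginary mode.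

How far have the bonds come at this point? A word on terms: by bond order is meant the Wiberg bond order in the IAO basis, by charge the IAO charge, at B3LYP-D3(BJ)/def2-SVP. In these terms C5-C2 has covered 49% of the way to its product bond order at the transition state, while O4-C6 has covered 23% of the way to its product bond order. The two bonds that give way stand as C5-O4 with a bond order of 1.24 and C2-C6 with a bond order of 1.96. Across the pair of new bonds, the two forming bonds have made 36% of their change in bond order on average. On the place of the saddle point along the path, the blind forecast that the transition state would be central does not hold: this is an early transition state.

What does it cost each molecule to reach this shape? Before any energy goes on the board we fix the convention: barriers are counted from the complex of the two partners; unless something else is named they are given in electronic energy, in the gas phase, at ωB97M-V/def2-TZVP//B3LYP-D3(BJ)/def2-SVP. Splitting the saddle point into its two fragments, we find that the electronic distortion energy of partner A at B3LYP-D3(BJ)/def2-SVP in the gas phase, 22.4 kcal/mol, is larger than that of partner B, 13.4 kcal/mol. Between the fragments the calculation has an electronic interaction energy of 15.2 kcal/mol between the two distorted partners at the transition state at B3LYP-D3(BJ)/def2-SVP in the gas phase. The two ends of the path are separated by a reaction energy of 1.8 kcal/mol in electronic energy between the minima at the two ends of the path at ωB97M-V/def2-TZVP//B3LYP-D3(BJ)/def2-SVP in the gas phase. A second functional on the same geometry yields a 62.8 kcal/mol barrier in electronic energy above the complex of the two partners at M06-2X/def2-TZVP//B3LYP-D3(BJ)/def2-SVP in the gas phase. The height we asked about from the start is a 59.1 kcal/mol barrier in electronic energy above the complex of the two partners at ωB97M-V/def2-TZVP//B3LYP-D3(BJ)/def2-SVP in the gas phase. The blind forecast of 40.0 kcal/mol for the barrier in electronic energy above the complex of the two partners at ωB97M-V/def2-TZVP//B3LYP-D3(BJ)/def2-SVP in the gas phase came out 19.1 kcal/mol too low.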